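Drawn with labels on its reacting atoms, the case under discussion is `[CH3:4][OH:6].FC(F)[C:2](C1OCCO1)=[O:1]>>[CH2:4]=[O:6].FC(F)[C@H:2](C1OCCO1)[OH:1]`.

As drawn, from left to right, this step is an uncatalysed transfer of two hydrogens from an alcohol to a carbonyl group.

The alcohol is methanol, `[CH3:4][OH:6]`: C4 carries three hydrogens, H4 among them, and O6, and O6 carries H6. Nothing beyond these hydrogens sits on C4 or on O6. The carbonyl partner is the ketone `[O:1]=[C:2](C(F)F)C1OCCO1`, and its reacting atoms are C2 and O1, joined by a double bond. Two groups sit on C2. One is a difluoromethyl group, whose carbon bears two fluorines and one hydrogen; the fluorines stand one atom away from C2. The other is a five-membered dioxolane ring of three carbons and two oxygens, attached through the ring carbon that lies between the two oxygens. That ring carbon is a direct neighbour of C2, and each ring oxygen stands one atom away from C2. No bond of either group changes as drawn.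

H4 is bonded to C4 on the left of the arrow and to C2 on the right: H4-C4 breaks and H4-C2 forms. H6 is bonded to O6 on the left and to O1 on the right: O6-H6 breaks and H6-O1 forms. The two bonds that break belong to the alcohol, and the two that form end on the carbonyl group of the ketone. C4-O6 rises to a double bond, and C2-O1 drops to a single bond. The products are formaldehyde, `[CH2:4]=[O:6]`, and the secondary alcohol `[OH:1][C@H:2](C(F)F)C1OCCO1`, in which C2 now bears the former H4 and the hydroxyl oxygen O1 beside its two groups, and is drawn as a stereocentre.

Counted from the separated molecules; in this class two molecules meet at the saddle point; all at B3LYP-D3(BJ)/def2-SVP, geometries and harmonic frequencies too, as ideal gases at 298.15 K and 1 atm each. The Gibbs free energy of activation is the electronic barrier plus the changes in zero-point energy and thermal enthalpy, plus the entropy term, which is minus the temperature times the change in entropy. 13.3 kcal/mol in electronic energy, 22.9 kcal/mol in free energy: a correction of +9.6 kcal/mol. Two molecules become one unit at the saddle point, so free motion turns into vibration: the entropy term alone comes to +13.2 kcal/mol. 91 reactions of the class are counted: their median correction is +9.7 kcal/mol, and four of five run from +8.9 kcal/mol to +10.4 kcal/mol; here it lies inside that range. Adding 9.7 kcal/mol to the electronic barrier of each of these reactions gave the one in free energy to within 0.8 kcal/mol in at least four cases in five: the margin to keep. Here: 13.3 kcal/mol plus 9.7 kcal/mol makes 23.0 kcal/mol, against 22.9 kcal/mol computed: 0.1 kcal/mol apart, inside the margin. B3LYP-D3(BJ)/def2-SVP puts this step's electronic barrier too low: on the same geometries ωB97M-V/def2-TZVP gives 23.3 kcal/mol.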